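`O=[C:1]1[CH2:9][CH:7]=[CH:8][C@H:5](C2CCCC2)[O:2]1>>O=[C:1]=[O:2].C1CCC(/[CH:5]=[CH:8]/[CH:7]=[CH2:9])C1`

`CC(=O)c1ccc([C@H:5]2[CH:8]=[CH:7][CH2:9][C:1](=O)[O:2]2)cc1>>CC(=O)c1ccc(/[CH:5]=[CH:8]/[CH:7]=[CH2:9])cc1.O=[C:1]=[O:2]`

The two reactions drawn here belong to one class: read from left to right, each is a retro-hetero-Diels-Alder loss of carbon dioxide from a 3,6-dihydro-2-pyranone to a diene.

One group on C5 separates the two structures: a cyclopentyl ring in the cyclopentyl member, and a benzene ring with an acetyl group para to C5 in the 4-acetylphenyl member. Everything else in the two reactants is the same. Each reactant is a six-membered ring of five carbons and one oxygen. C1 is the carbonyl carbon of this cyclic ester, bonded to the ring oxygen O2 and to the methylene carbon C9. C9 is joined to C7, C7 carries a double bond to C8, and C8 is joined to C5, which bears one hydrogen, the group and the bond to O2 that closes the ring.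

Two bonds break in this step: C9-C1 and C5-O2. C9-C7 rises to a double bond, C8-C5 rises to a double bond, O2-C1 rises to a double bond, and C7-C8 drops to a single bond. The group that changes sits directly on C5, an atom that loses its bond to O2 and ends up in the new double bond to C8. No bond inside the group breaks or forms.

Each reaction gives two products. C1, O2 and the carbonyl oxygen leave as carbon dioxide, the same molecule from both members. C9, C7, C8 and C5 remain as a four-carbon diene, with a terminal methylene at C9 and a trans double bond between C8 and C5. That diene carries the cyclopentyl group in the cyclopentyl member and the 4-acetylphenyl group in the 4-acetylphenyl member.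

No structure is optimised anew for either level: the geometries are those of B3LYP-D3(BJ)/def2-SVP; a barrier means, for both members, the height above the reactant at its lowest located minimum; at 1.0 kcal/mol or less a gap counts as too close to call; every barrier below is an electronic energy in the gas phase. At B3LYP/def2-SVP one finds a barrier of 35.7 kcal/mol for the cyclopentyl member and of 31.7 kcal/mol for the 4-acetylphenyl member; the gap is 4.0 kcal/mol, and the lower barrier is the 4-acetylphenyl member's. At B3LYP-D3(BJ)/def2-SVP the calculation gives 36.9 kcal/mol for the cyclopentyl member and 31.5 kcal/mol for the 4-acetylphenyl member; between the two lies a gap of 5.4 kcal/mol, the 4-acetylphenyl member being the lower. The change from B3LYP/def2-SVP to B3LYP-D3(BJ)/def2-SVP moves the cyclopentyl member's barrier by +1.2 kcal/mol and the 4-acetylphenyl member's by -0.2 kcal/mol; the 4-acetylphenyl member's barrier less the cyclopentyl member's makes a gap of -4.0 kcal/mol before the change and of -5.4 kcal/mol after, a move of 1.4 kcal/mol. Among 387 counted pairs that 306 reactions of the class form, barriers move by 0.9 kcal/mol in the median, gaps by 0.4 kcal/mol, each taken without its sign; in eight of ten pairs the gap moves by 1.0 kcal/mol at most; where the gap is called at B3LYP/def2-SVP, in 253 pairs, the order holds at B3LYP-D3(BJ)/def2-SVP in 236, turns in none and is too close to call in 17; this pair is among those counted. For a further pair of this class, the gap at B3LYP-D3(BJ)/def2-SVP is usually found within 1.0 kcal/mol of the gap at B3LYP/def2-SVP; a barrier by itself moves by 0.9 kcal/mol in the median, at least twice as far as a gap (0.4 kcal/mol); these numbers leave aside how near either level comes to the truth. This pair's gap moves by 1.4 kcal/mol, beyond the allowance of 1.0 kcal/mol; and the order stands: the lower barrier is the 4-acetylphenyl member's at B3LYP/def2-SVP and at B3LYP-D3(BJ)/def2-SVP.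

How often such an estimate holds was counted on some computed cases of the class; for further cases it may hold less often.

Outside that comparison, on the same geometries, the more reliable ωB97M-V/def2-TZVP gives barriers of 42.5 kcal/mol for the cyclopentyl member and 38.7 kcal/mol for the 4-acetylphenyl member.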